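Notes to self: one saddle point, three levels.

Groups on the reacting atoms, starting with `c1coc(/[CH:3]=[CH:9]/[CH:5]=[CH2:7])c1`. The chain C3, C9, C5, C7 has a furan ring on C3 and a methylene end at C7. In `O=C1C=C(Br)C(=O)[CH:6]=[CH:4]1`, C4 and C6 each carry one hydrogen, and each has a carbonyl carbon as a ring neighbour. The bromine sits on the ring's other carbon-carbon double bond, on the carbon bonded to the carbonyl carbon that C6 is attached to. The drawn product is `O=C1C=C(Br)C(=O)[C@@H:6]2[C@H:3](c3ccco3)[CH:9]=[CH:5][CH2:7][C@H:4]12`. Two bonds form, C7-C4 and C3-C6, and a new six-membered ring closes. C7-C5, C9-C3 and C4-C6 each drop to a single bond, and C5-C9 rises to a double bond.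

As drawn, from left to right, this step is a Diels-Alder reaction.

At the saddle point the reacting atoms form a ring of six atoms, and the arrangement is endo. That saddle point and the minima on both sides were optimised at B3LYP-D3(BJ)/def2-SVP in gas phase. The other two levels, B3LYP-D3(BJ)/6-31G(d) and ωB97M-V/def2-TZVP, are single points on those structures. How far does the barrier differ between these levels? How high does it stand at each one, above the separated molecules and above the complex? And what is the reaction energy at each?

Unless something else is named, barriers are counted from the separated molecules and given in electronic energy, in the gas phase, at B3LYP-D3(BJ)/def2-SVP.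

Shifts come first. Keeping the functional and swapping the basis set, with B3LYP-D3(BJ)/def2-SVP as the reference, B3LYP-D3(BJ)/6-31G(d)//B3LYP-D3(BJ)/def2-SVP moves the barrier, counted from the separated molecules, by no more than 0.3 kcal/mol, in electronic energy in the gas phase: the two values count as about the same. Swapping functional and basis set both, with B3LYP-D3(BJ)/def2-SVP as the reference, ωB97M-V/def2-TZVP//B3LYP-D3(BJ)/def2-SVP gives a barrier, counted from the separated molecules, that is 8.6 kcal/mol higher, in electronic energy in the gas phase.

Now the barriers, in that order. The swapped basis set gives a barrier of 1.2 kcal/mol at B3LYP-D3(BJ)/6-31G(d)//B3LYP-D3(BJ)/def2-SVP in the gas phase, in electronic energy, above the separated molecules. From the other zero, the same level has a barrier of 10.0 kcal/mol at B3LYP-D3(BJ)/6-31G(d)//B3LYP-D3(BJ)/def2-SVP in the gas phase, in electronic energy, above the complex of the two partners. Swapping functional and basis set both brings a barrier of 10.1 kcal/mol at ωB97M-V/def2-TZVP//B3LYP-D3(BJ)/def2-SVP in the gas phase, in electronic energy, above the separated molecules.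

Back at the level of the geometry, the calculation has a barrier of 1.5 kcal/mol at B3LYP-D3(BJ)/def2-SVP in the gas phase, in electronic energy, above the separated molecules. From the other zero, this saddle point stands at a barrier of 10.2 kcal/mol at B3LYP-D3(BJ)/def2-SVP in the gas phase, in electronic energy, above the complex of the two partners. Put as a gap between the two zeros, counted from the complex of the two partners the barrier in electronic energy at B3LYP-D3(BJ)/def2-SVP in the gas phase is 8.7 kcal/mol higher than counted from the separated molecules. Keep basis-set superposition in mind: with a double-zeta basis, partners that sit close use each other's basis functions, so the complex and the saddle point both come out a few kcal/mol too low relative to the separated molecules.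

Now the two ends of the step. The swapped basis set gives a reaction energy of -37.9 kcal/mol at B3LYP-D3(BJ)/6-31G(d)//B3LYP-D3(BJ)/def2-SVP in the gas phase, in electronic energy, between the separate, relaxed molecules of the two sides. Swapping functional and basis set both brings a reaction energy of -42.7 kcal/mol at ωB97M-V/def2-TZVP//B3LYP-D3(BJ)/def2-SVP in the gas phase, in electronic energy, between the separate, relaxed molecules of the two sides. The level of the geometry has a reaction energy of -39.0 kcal/mol at B3LYP-D3(BJ)/def2-SVP in the gas phase, in electronic energy, between the separate, relaxed molecules of the two sides.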